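`COC(=O)[c:7]1c(=O)o[cH:4][cH:9][cH:8]1.CO[CH:2]=[CH2:6]`

The bonds to make are C7-C2 and C4-C6, and the reaction that calls for them is `COC(=O)[c:7]1c(=O)o[cH:4][cH:9][cH:8]1.CO[CH:2]=[CH2:6]>>COC(=O)[C@@:7]12C(=O)O[C@@H:4]([CH:9]=[CH:8]1)[CH2:6][C@H:2]2OC`. The step drawn here, read from left to right, is a Diels-Alder reaction of a 2-pyrone with an alkene.

Reading the drawing, C7 carries the ester group and C4 is the ring carbon bonded to the ring oxygen. On the other partner, C2 carries the methoxy group and C6 is the methylene end. No bond is drawn as breaking. The rest is a reshuffling of double bonds: C2-C6 drops to a single bond, C7-C8 drops to a single bond, C9-C4 drops to a single bond, and C8-C9 rises to a double bond. In the product, C7 and C4 are joined by three bridges of two atoms each: C8-C9, the carbonyl carbon with the ring oxygen, and C2-C6.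

Anyone planning this reaction asks three things. How high is the climb to the saddle point? Is that one number, or does it depend on which energy gets quoted? And where does the step end up?

What follows is electronic energy at ωB97M-V/def2-TZVP on geometries from B3LYP-D3(BJ)/def2-SVP in the gas phase wherever nothing else is named, with each barrier counted from the separated molecules. The plain starting figure is a barrier in electronic energy above the separated molecules at ωB97M-V/def2-TZVP//B3LYP-D3(BJ)/def2-SVP in the gas phase that comes to 15.9 kcal/mol.

The first correction on the ladder brings a barrier in electronic energy with zero-point energy above the separated molecules at ωB97M-V/def2-TZVP//B3LYP-D3(BJ)/def2-SVP in the gas phase that comes to 17.1 kcal/mol. Enthalpy is the next rung, and there the calculation has a barrier in enthalpy above the separated molecules at ωB97M-V/def2-TZVP//B3LYP-D3(BJ)/def2-SVP in the gas phase that comes to 16.6 kcal/mol. As a shift, going from electronic energy to enthalpy at B3LYP-D3(BJ)/def2-SVP in the gas phase moves the barrier, counted from the separated molecules, by 0.7 kcal/mol, which counts as about the same.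

The free energy of activation is the difference in free energy between the transition state and the starting molecules, the quantity that goes into a rate constant. For this pair of molecules the calculation arrives at a barrier in free energy (harmonic, 1 atm) above the separated molecules at ωB97M-V/def2-TZVP//B3LYP-D3(BJ)/def2-SVP in the gas phase that comes to 30.2 kcal/mol. Seen as a step on the ladder, going from electronic energy to free energy (harmonic, 1 atm) at B3LYP-D3(BJ)/def2-SVP in the gas phase raises the barrier, counted from the separated molecules, by 14.3 kcal/mol.

The low modes are a choice inside that figure, and the other treatment gives a barrier in free energy (low modes after Grimme, 1 atm) above the separated molecules at ωB97M-V/def2-TZVP//B3LYP-D3(BJ)/def2-SVP in the gas phase that comes to 30.6 kcal/mol. The standard state is the remaining choice. With the harmonic treatment, the change of standard state lands on a barrier in free energy (harmonic, 1 M) above the separated molecules at ωB97M-V/def2-TZVP//B3LYP-D3(BJ)/def2-SVP in the gas phase that comes to 28.3 kcal/mol. With the Grimme treatment, the same change gives a barrier in free energy (low modes after Grimme, 1 M) above the separated molecules at ωB97M-V/def2-TZVP//B3LYP-D3(BJ)/def2-SVP in the gas phase that comes to 28.7 kcal/mol.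

Every figure so far belongs to one and the same saddle point. That leaves the other end of the path, the bridged product `COC(=O)[C@@]12C=C[C@@H](C[C@H]1OC)OC2=O`.

The calculation reports a reaction energy of -23.8 kcal/mol in electronic energy between the minima at the two ends of the path at ωB97M-V/def2-TZVP//B3LYP-D3(BJ)/def2-SVP in the gas phase.

The path also carries a reaction energy of -16.3 kcal/mol in electronic energy between the minima at the two ends of the path at B3LYP-D3(BJ)/def2-SVP in the gas phase.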